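I start from the drawing: `Cl[C:3]([CH:1]=[CH2:6])=[CH2:2].FC[CH:7]=[O:5]>>FC[C@@H:7]1[CH2:2][C:3](Cl)=[CH:1][CH2:6][O:5]1`. Chlorine sits on C3, and C3 is bonded to C2 and C1. C2 and C6 are the two methylene ends of that molecule. C7 is the aldehyde carbon, and O5 is its oxygen. The fluorine sits on the carbon next to C7.

Two bonds must form: C2-C7 and C6-O5. C7-O5 drops to a single bond. C2-C3 and C1-C6 drop to a single bond as well. C3-C1 rises to a double bond. The drawn product is a six-membered ring with O5 in it, and the chlorine stays on C3.

As drawn, from left to right, this step is a hetero-Diels-Alder reaction of a diene with a heterodienophile.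

At the saddle point the reacting atoms form a ring of six atoms, and the shape is endo. I fix the geometry now. The saddle point and the minima on both sides were optimised at B3LYP-D3(BJ)/def2-SVP. Every other level is a single point on those structures.

My questions are plain. How high is the barrier at the geometry's own level? What is the reaction energy? How far do both numbers differ at the other levels?

Unless something else is named, barriers are counted from the separated molecules and given in electronic energy, in the gas phase, at B3LYP-D3(BJ)/def2-SVP.

I begin at home. The calculation gives a 15.0 kcal/mol barrier at B3LYP-D3(BJ)/def2-SVP in the gas phase, in electronic energy, above the separated molecules. Beside it stands a -31.0 kcal/mol reaction energy at B3LYP-D3(BJ)/def2-SVP in the gas phase, in electronic energy, between the separate, relaxed molecules of the two sides.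

Now I change the basis set alone. This single point gives a 19.3 kcal/mol barrier at B3LYP-D3(BJ)/def2-TZVP//B3LYP-D3(BJ)/def2-SVP in the gas phase, in electronic energy, above the separated molecules. For the two sides I find a -23.9 kcal/mol reaction energy at B3LYP-D3(BJ)/def2-TZVP//B3LYP-D3(BJ)/def2-SVP in the gas phase, in electronic energy, between the separate, relaxed molecules of the two sides. Going from B3LYP-D3(BJ)/def2-SVP to B3LYP-D3(BJ)/def2-TZVP//B3LYP-D3(BJ)/def2-SVP, in electronic energy in the gas phase, raises the barrier, counted from the separated molecules, by 4.3 kcal/mol.

One level remains, and its name differs in both parts. Here the calculation has a 21.6 kcal/mol barrier at B3LYP/6-31G(d)//B3LYP-D3(BJ)/def2-SVP in the gas phase, in electronic energy, above the separated molecules. Between the two sides I find a -26.3 kcal/mol reaction energy at B3LYP/6-31G(d)//B3LYP-D3(BJ)/def2-SVP in the gas phase, in electronic energy, between the separate, relaxed molecules of the two sides. Going from B3LYP-D3(BJ)/def2-SVP to B3LYP/6-31G(d)//B3LYP-D3(BJ)/def2-SVP, in electronic energy in the gas phase, raises the barrier, counted from the separated molecules, by 6.6 kcal/mol.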